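Which bonds change when the diazo compound and the terminal alkyne of `CC[C:8](C)=[N+:5]=[N-:6].CC[C:4]#[CH:2]>>CC[C@@:8]1(C)[N:5]=[N:6][CH:2]=[C:4]1CC` combine, and how high is the barrier of this step?

The ring of atoms in which the bonds change holds five atoms at the saddle point: C8, N5, N6, C2 and C4. Three of them come from `CC[C:8](C)=[N+:5]=[N-:6]`, where they make up the chain C8, N5, N6. C8 carries a methyl group and an ethyl group and is doubly bonded to N5; N5 bears the formal positive charge and is doubly bonded to N6, the terminal atom, which bears the formal negative charge. The other two atoms come from `[CH:2]#[C:4]CC`. There C4 carries an ethyl group, C2 carries the hydrogen, and a triple bond joins the two. Each partner thus offers two ends, C8 and N6 on one side, C4 and C2 on the other. The labels pair them: C8 meets C4, and N6 meets C2. Two bonds form, C8-C4 and N6-C2, and with them the chain of three atoms and the pair of two atoms close up.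

The product `CC[C:4]1=[CH:2][N:6]=[N:5][C@:8]1(C)CC` has a ring of five atoms as drawn. C8 now has four single bonds, to the methyl group, the ethyl group, N5 and C4, and it is a stereocentre. N5 and N6 are joined by a double bond, and so are C2 and C4. C4 keeps its ethyl group and C2 keeps its hydrogen, so the carbon with the ethyl group stands next to C8 and the carbon with the hydrogen stands next to N6. The product carries no formal charges as drawn. Every atom of both partners is still present, and nothing leaves. What remains is the height of the barrier for this change.

Energies are electronic, at B3LYP-D3(BJ)/def2-SVP; the barrier is counted from the complex of the two partners; each number in a solvent rests on single points at the gas-phase geometries and is set against the gas phase; 0.5 kcal/mol or less counts as about the same. For this step the calculation gives a barrier of 15.2 kcal/mol in the gas phase. In the conductor-like model acetonitrile raises the barrier by 0.6 kcal/mol and toluene raises it by 0.4 kcal/mol: the second counts as about the same as in the gas phase. In SMD acetonitrile raises the barrier by 0.5 kcal/mol and toluene raises it by 0.4 kcal/mol: both count as about the same as in the gas phase. For each solvent the two continuum models, the conductor-like one and SMD, give barriers within 0.5 kcal/mol of each other.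

The charges are IAO charges. The labelled atoms are the five ring atoms of the drawn product, C8, N5, N6, C2 and C4: C8-C4 and N6-C2 form, C8-N5 drops to a single bond and C4-C2 drops to a double bond. Signs aside, the labelled atoms bear 0.16 e less charge at the transition state than at the reactant end of the path. Of every 100 steps computed alike whose labelled atoms bear over 0.10 e less charge, signs aside, at the transition state, acetonitrile in the conductor-like model lowers the barrier in 31, leaves it about the same in 36 and raises it in 33: this step is one of the 33 with the higher barrier; in SMD acetonitrile leaves this step's barrier about the same.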